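Take the bonds to make and break, by their labels, in `COc1ccccc1[C:2]#[N+:1][N-:4][C:7](C)=[CH2:9]>>COc1ccccc1[C:2]1=[N:1][N:4]=[C:7](C)[CH2:9]1`: C2-C9 forms, and no pair of bonded atoms comes apart. The step drawn here, read from left to right, is a 1,5-electrocyclisation of an N-vinyl nitrile imine. What do you have on the left? An open chain: C2 is triple-bonded to N1, N1 carries the formal plus charge, N4 carries the formal minus charge, and N4 is bonded to C7, the inner carbon of a vinyl unit whose end is C9. And on the right? A five-membered ring with no formal charges, its atoms in the order C2, N1, N4, C7, C9. How do the drawn bonds differ between the two sides? C2-N1 is a triple bond on the left and a double bond in the ring. N4-C7 rises to a double bond. C7-C9 drops to a single bond. What sits at the reacting atoms? C2 carries a benzene ring, and you find a methoxy group on the ring carbon next to the one attached to C2. C7 carries a methyl group. C9 bears two hydrogens. Each reaction energy is taken between the reactant and the product, each at its lowest located minimum; the energies are electronic, in the gas phase; the two levels differ in how the energy is computed, not in the structures: the geometries are those of B3LYP-D3(BJ)/def2-SVP. From M06-2X/def2-TZVP to ωB97M-V/def2-TZVP this step's reaction energy goes from -43.9 kcal/mol to -50.1 kcal/mol; the shift is -6.2 kcal/mol. In this class, with 133 steps counted, the same change of level shifts the reaction energy by -5.8 kcal/mol in the median, by -6.5 kcal/mol to -5.1 kcal/mol in eight of ten; this step is among those counted and lies inside that span. For a further step in this class, take 5.8 kcal/mol off the value at M06-2X/def2-TZVP, and the result estimates that step's reaction energy at ωB97M-V/def2-TZVP, give or take 0.7 kcal/mol, as far as that span reaches from the median; it is the shift's spread that the margin measures: how near either level comes to the true value is another matter. Applied to this step, the rule turns -43.9 kcal/mol into -49.7 kcal/mol (less 5.8 kcal/mol); the calculation at ωB97M-V/def2-TZVP has -50.1 kcal/mol, 0.4 kcal/mol away, inside the margin.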